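Take nothing on trust, and start with the drawing alone: `FC(F)[C:8]#[N+:2][S-:3].N#CC[N:6]=[CH2:5]>>N#CC[N:6]1[S:3][N:2]=[C:8](C(F)F)[CH2:5]1`. On the left, C8 carries a difluoromethyl group and is triply bonded to N2; N2 bears a formal positive charge and is joined to S3, which bears a formal negative charge. On the second partner, C5 is a methylene end, doubly bonded to N6, and N6 carries a cyanomethyl group.

Compare the two sides atom by atom. Two bonds form, C8-C5 and S3-N6. C5-N6 drops to a single bond. C8-N2 is drawn triple on the left and double on the right. N2 stays joined to S3, the difluoromethyl group stays on C8, and the cyano group is drawn alike on both sides. The structure on the right is a five-membered ring. In that ring S3 sits between N2 and N6, and C5 between C8 and N6.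

The step drawn here, read from left to right, is a 1,3-dipolar cycloaddition of a nitrile sulfide to an imine. This way round is computed here as a rival to the other one; whether partners of these two kinds take it in an experiment is not said here.

Distances and energies lie beyond any drawing, and for them the calculation has to be asked. One convention: what follows is electronic energy at B3LYP-D3(BJ)/def2-SVP in the gas phase wherever nothing else is named, with each barrier counted from the complex of the two partners. A second: by bond order is meant the Wiberg bond order in the IAO basis, by charge the IAO charge.

How far is C8 from C5, and S3 from N6, at the opening point of the stretch? 1% into the stretch of the path in which the bonds change, the electronic energy at B3LYP-D3(BJ)/def2-SVP in the gas phase stands at 6.6 kcal/mol above the complex of the two partners; C8-C5 is 2.62 Å long (bond order 0.05), S3-N6 is 2.99 Å long (0.05).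

C8 and S3 belong to one molecule, C5 and N6 to the other. Where along the way does the transition state lie? The transition state lies at 40% of the stretch of the path in which the bonds change.

How high is that saddle point? Here the calculation gives a 14.3 kcal/mol barrier in electronic energy above the complex of the two partners at B3LYP-D3(BJ)/def2-SVP in the gas phase. Beside it stands a 17.1 kcal/mol barrier in electronic energy above the complex of the two partners at ωB97M-V/def2-TZVP//B3LYP-D3(BJ)/def2-SVP in the gas phase.

How far have the bond changes come at the transition state? Judged by how far the bond changes have come at the transition state, 34% on average (under 40% early, over 60% late), the transition state is early; the per cent of the stretch says where it lies on the way, which is another measure.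

The path has a single stage. A sceptic wants a second look at the same atoms, C8 and C5, S3 and N6. And how long are C8-C5 and S3-N6 further on? 74% into the stretch of the path in which the bonds change, the electronic energy at B3LYP-D3(BJ)/def2-SVP in the gas phase stands at 2.7 kcal/mol below the complex of the two partners; C8-C5 is 1.59 Å long (bond order 0.90), S3-N6 is 2.34 Å long (0.67).

The point at 74% of that stretch is not the path's end: its energy stands 22.9 kcal/mol above the minimum at the product end of the path. For the whole step the calculation finds a reaction energy in electronic energy between the minima at the two ends of the path at B3LYP-D3(BJ)/def2-SVP in the gas phase that comes to -25.6 kcal/mol. This step's reaction energy is better taken from ωB97M-V/def2-TZVP, which on the same geometries gives -37.4 kcal/mol.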